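Notes to self on the four-membered ring closure of `C/[CH:1]=[C:6](/O)[C:3](O)=[C:5](N)N` to `C[C@@H:1]1[C:5](N)(N)[C:3](O)=[C:6]1O`.

Start with what sits where. C1 is one end of the four-carbon chain and carries a methyl group and a hydrogen. C6 is next to it and carries a hydroxyl group. C3 follows, again with a hydroxyl group. C5 is the other end and carries two amino groups. In the reactant the drawn double bonds are C6-C1 and C3-C5, with a single bond between C3 and C6.

In the product the two chain ends are joined: C5-C1 forms. C6-C1 drops to a single bond, and C3-C5 drops to a single bond as well. C3-C6 rises to a double bond, so the ring alkene carries both hydroxyl groups. C5 ends up with four single bonds, two of them to nitrogen, and C1 becomes a stereocentre. The reacting atoms make a ring of four atoms at the transition state.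

What would one expect from the drawing alone? The forecaster reasoned that the amino groups on C5 would give up their conjugation with the chain when C5 becomes saturated. It reasoned that a small ring would be paid for at the same time, so that the product should lie above the open chain. From this the forecaster concluded that the barrier should be of the kind usual for thermal closure of a diene to a cyclobutene, perhaps softened by polar character from the amino groups. The forecaster argued that a product above the reactant should put the transition state late, with the ring close to made. The forecaster pictured the new bond and the shift of the double bonds as one event, so the path should run in one stage.

Now along the path. Conventions, said once: barriers are counted from the minimum at the reactant end of the path; unless something else is named they are given in electronic energy, in the gas phase, at B3LYP-D3(BJ)/def2-SVP. Also, charges are IAO charges and bond orders are Wiberg bond orders in the IAO basis.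

The thing to watch is the distance between the two chain ends. At the start of the stretch, 1% into the stretch of the path in which the bonds change, the electronic energy at B3LYP-D3(BJ)/def2-SVP in the gas phase stands at 27.3 kcal/mol above the minimum at the reactant end of the path; C5-C1 is 2.77 Å long (bond order 0.10).

Next, the same pair of atoms at the top of the profile: 56% into that stretch the energy stands at 43.6 kcal/mol; C5-C1 is 2.24 Å long (bond order 0.43). As for the position of the saddle point on the path, the transition state comes at 56% of the stretch of the path in which the bonds change. For the new bond itself, C5-C1 reaches half of its change at 59% of that stretch.

The climb, then: the calculation gives a barrier of 43.6 kcal/mol in electronic energy above the minimum at the reactant end of the path at B3LYP-D3(BJ)/def2-SVP in the gas phase. A single-point check on the same geometry gives a barrier of 44.6 kcal/mol in electronic energy above the minimum at the reactant end of the path at ωB97M-V/def2-TZVP//B3LYP-D3(BJ)/def2-SVP in the gas phase.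

On the height: the blind forecast of 38.0 kcal/mol for the barrier in electronic energy above the minimum at the reactant end of the path at B3LYP-D3(BJ)/def2-SVP in the gas phase came out 5.6 kcal/mol too low. On where the transition state lies: the blind forecast that the transition state would be late does not hold: judged by how far the bond changes have come, the transition state is central. On the shape of the path: the forecast that the path would run in one stage holds: along the path the bonds change in one stage.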